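`O=[C:1]([N:2]=[N+:8]=[N-:7])[c:4]1cccc(F)c1>>[N:7]#[N:8].O=[C:1]=[N:2][c:4]1cccc(F)c1`

`COc1cccc[c:4]1[C:1](=O)[N:2]=[N+:8]=[N-:7]>>COc1cccc[c:4]1[N:2]=[C:1]=O.[N:8]#[N:7]`

Each of the two reactions drawn here, read from left to right, is a Curtius rearrangement.

The 3-fluorophenyl member and the 2-methoxyphenyl member share the same reacting core: a benzene ring bonded through C4 to the carbonyl carbon C1, and on C1 an azide chain running N2, N8, N7. Each starting material is an acyl azide. The bond changes can be told once for both. One new bond forms, C4-N2, and two bonds break, C4-C1 and N2-N8. The ring therefore ends up on N2 in place of C1. C1 keeps its oxygen, and C1-N2 rises to a double bond. N7-N8 rises to a triple bond as N7 and N8 leave as a molecule of nitrogen gas, and the other product is an aryl isocyanate.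

The one change is the substituent on the aryl group attached to C1. In the 3-fluorophenyl member, a fluorine stands meta to C4, with one ring carbon between C4 and the carbon that bears it. In the 2-methoxyphenyl member, a methoxy group stands on the ring carbon directly next to C4. Neither substituent stands on an atom that gains or loses a bond, and each stays on its ring carbon in the isocyanate.

A barrier means, for both members, the height above the reactant at its lowest located minimum; at 1.0 kcal/mol or less a gap counts as too close to call; the energies at both levels rest on the geometries optimised at B3LYP-D3(BJ)/def2-SVP; the kind of energy and the medium stay the same throughout: electronic energy, in the gas phase.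

At B3LYP-D3(BJ)/def2-SVP one finds a barrier of 41.1 kcal/mol for the 3-fluorophenyl member and of 36.2 kcal/mol for the 2-methoxyphenyl member; the 2-methoxyphenyl member's is the lower by 4.9 kcal/mol.

For the 3-fluorophenyl member the barrier at B3LYP-D3(BJ)/def2-TZVP is 34.3 kcal/mol, for the 2-methoxyphenyl member it is 29.8 kcal/mol, a gap of 4.5 kcal/mol with the 2-methoxyphenyl member as the lower.

Going from B3LYP-D3(BJ)/def2-SVP to B3LYP-D3(BJ)/def2-TZVP, the barrier of the 3-fluorophenyl member moves by -6.8 kcal/mol, that of the 2-methoxyphenyl member by -6.4 kcal/mol; taken as the 2-methoxyphenyl member's barrier less the 3-fluorophenyl member's, the gap is -4.9 kcal/mol at B3LYP-D3(BJ)/def2-SVP and -4.5 kcal/mol at B3LYP-D3(BJ)/def2-TZVP, a move of 0.4 kcal/mol.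

Among 297 counted pairs that 203 reactions of the class form, a single barrier moves by a median of 5.7 kcal/mol, the gap of a pair by a median of 0.2 kcal/mol, signs left aside; eight of ten gaps stay within 0.6 kcal/mol; counted over the 146 pairs whose gap is called at B3LYP-D3(BJ)/def2-SVP: the same order at B3LYP-D3(BJ)/def2-TZVP in 129, the other order in none, too close to call in 17; the count takes in this pair too.

Where a further pair of the class comes in, the gap at B3LYP-D3(BJ)/def2-SVP carries over to B3LYP-D3(BJ)/def2-TZVP as it is, within 0.6 kcal/mol in eight cases of ten; a barrier by itself moves by 5.7 kcal/mol in the median, at least twice as far as a gap (0.2 kcal/mol); these numbers are on the change of level alone, not on how true either level is.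

This pair's gap moves by 0.4 kcal/mol, within the allowance of 0.6 kcal/mol; the 2-methoxyphenyl member has the lower barrier at B3LYP-D3(BJ)/def2-SVP and at B3LYP-D3(BJ)/def2-TZVP alike: the order holds.

How often such an estimate holds was counted on some computed cases of the class; for further cases it may hold less often.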